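`C/[N:3]=[CH:6]/[CH:5]=[C:2](/c1cccc([N+](=O)[O-])c1)[CH3:8]>>C[NH:3]/[CH:6]=[CH:5]\[C:2](c1cccc([N+](=O)[O-])c1)=[CH2:8]`

`C[Si](C)(C)/[C:2](=[CH:5]/[CH:6]=[N:3]/C)[CH3:8]>>C[Si](C)(C)[C:2](/[CH:5]=[CH:6]\[NH:3]C)=[CH2:8]`

The two reactions drawn here belong to one class: read from left to right, each is a [1,5] sigmatropic shift of hydrogen from a methyl group, cis to the imine carbon and facing the lone pair of nitrogen, to the nitrogen of a 1-azadiene, giving a dienamine.

The 3-nitrophenyl member and the trimethylsilyl member share one reacting chain of five atoms, running from the methyl carbon C8 through C2, C5 and C6 to N3. In each reactant, N3 bears a methyl group and is double-bonded to C6, C6 is joined by a single bond to C5, C5 is double-bonded to C2, and C2 is joined by a single bond to C8. In the same step, in both reactions, the H8-N3 bond forms and the H8-C8 bond breaks. The drawn double bonds shift along the chain: C8-C2 rises to a double bond, C5-C6 rises to a double bond, C2-C5 drops to a single bond, and C6-N3 drops to a single bond. The one group that is changed stands on C2: the 3-nitrophenyl member has an aryl ring there, with its nitro group meta to the point of attachment, and the trimethylsilyl member has a silicon atom bearing three methyl groups. C2 is next to C8, the atom that gives up H8, and lies three bonds from N3, the atom that receives it. Each product is a dienamine: N3 carries the former H8, and C2 bears the unchanged group and a terminal methylene carbon, C8.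

The numbers compared are barriers at B3LYP-D3(BJ)/def2-SVP in the gas phase; a gap is called only where it is larger than 1.0 kcal/mol; one set of geometries, from B3LYP-D3(BJ)/def2-SVP, serves both kinds of energy, and the harmonic frequencies come from there too; the two barriers have the same kind of zero: the reactant at its lowest located minimum; 298.15 K and 1 atm, ideal gas, are the conditions of the free energies.

The 3-nitrophenyl member's barrier stands at 24.2 kcal/mol and the trimethylsilyl member's at 25.7 kcal/mol in electronic energy; the 3-nitrophenyl member's is the lower by 1.5 kcal/mol.

The 3-nitrophenyl member comes to a barrier of 22.2 kcal/mol in free energy, the trimethylsilyl member to one of 23.5 kcal/mol: the 3-nitrophenyl member has the lower barrier, by 1.3 kcal/mol.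

Between electronic energy and free energy the two barriers move by -2.0 kcal/mol (the 3-nitrophenyl member) and -2.2 kcal/mol (the trimethylsilyl member); the gap, the trimethylsilyl member's barrier less the 3-nitrophenyl member's, goes from +1.5 kcal/mol to +1.3 kcal/mol: a move of 0.2 kcal/mol.

For the 163 pairs counted in this class, which 135 reactions make up, the sizes of the moves have these medians: 1.9 kcal/mol for a barrier, 0.3 kcal/mol for a gap; for eight of ten gaps the move is 0.7 kcal/mol or less; 91 of the pairs have a gap that is called in electronic energy: in free energy the order is kept in 83 of these, turned round in none and too close to call in 8; the class's count takes in this pair too.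

Where a further pair of the class comes in, the estimate of the gap in free energy is the gap in electronic energy, to within 0.7 kcal/mol in eight cases of ten; a barrier by itself moves by 1.9 kcal/mol in the median, at least twice as far as a gap (0.3 kcal/mol); how true the harmonic treatment is lies outside these numbers.

For this pair the gap's move is 0.2 kcal/mol: within the 0.7 kcal/mol that covers eight cases of ten; the order of the two holds, with the 3-nitrophenyl member the lower in electronic energy as in free energy.

How often such an estimate holds was counted on some computed cases of the class; for further cases it may hold less often.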